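`[CH:8]#[N+:5][O-:3].O=C1C=CC(=O)N1C[CH:6]=[CH2:9]>>O=C1C=CC(=O)N1C[C@H:6]1[CH:8]=[N:5][O:3][CH2:9]1`

`C=C[C:8]#[N+:5][O-:3].O=C1C=CC(=O)N1C[CH:6]=[CH2:9]>>C=C[C:8]1=[N:5][O:3][CH2:9][C@H:6]1CN1C(=O)C=CC1=O`

Each of the two reactions drawn here, read from left to right, is a 1,3-dipolar cycloaddition of a nitrile oxide to an alkene.

In both the hydrogen member and the vinyl member, the alkene partner is the same molecule: a maleimide ring with an allyl chain on its nitrogen. That ring has five atoms, with two carbonyl groups flanking the nitrogen and a carbon-carbon double bond of its own, which stands unchanged in both products. The allyl chain ends in the alkene that reacts: C6 is its inner carbon, joined to the methylene group on the imide nitrogen, and C9 is its terminal methylene carbon. The other partner is a nitrile oxide, a chain of three atoms, C8, N5 and O3, with a formal positive charge on N5 and a formal negative charge on O3. In each reaction C8-C6 forms and O3-C9 forms. No bond breaks in the drawing. C6-C9 drops to a single bond, and C8-N5, drawn triple in the nitrile oxide, is drawn double in the product. The one group that differs stands on C8: a hydrogen atom in the hydrogen member, a vinyl group in the vinyl member. C8 is itself a reacting atom, the one that acquires the new bond C8-C6. Each product is an isoxazoline, a ring of the five atoms C6, C8, N5, O3 and C9. In it, C6 keeps the methylene link to the imide, and C8 keeps its hydrogen atom or its vinyl group, whose own double bond stands as drawn.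

Which barrier is the lower is said only for gaps over 1.0 kcal/mol; both members' barriers are counted from the separated molecules; the numbers compared are electronic energies at B3LYP-D3(BJ)/def2-SVP; each structure is the one optimised in the gas phase, and the solvent model is laid on it by a single point. The barriers in the gas phase are 9.3 kcal/mol for the hydrogen member and 7.5 kcal/mol for the vinyl member: the vinyl member has the lower one, by 1.8 kcal/mol. For the hydrogen member the barrier in a conductor-like polarizable continuum model of acetonitrile is 12.6 kcal/mol, for the vinyl member it is 9.7 kcal/mol; between the two lies a gap of 2.9 kcal/mol, the vinyl member being the lower. The change from the gas phase to the conductor-like model of acetonitrile moves the hydrogen member's barrier by +3.3 kcal/mol and the vinyl member's by +2.2 kcal/mol; with its sign, as the vinyl member's barrier less the hydrogen member's, the gap reads -1.8 kcal/mol and then -2.9 kcal/mol: a move of 1.1 kcal/mol. Among 781 counted pairs that 884 reactions of the class form, by size, the median move is 1.6 kcal/mol for a barrier and 0.3 kcal/mol for a gap, and eight gaps of ten move by 0.7 kcal/mol or less; counted over the 445 pairs whose gap is called in the gas phase: the same order in the conductor-like model of acetonitrile in 388, the other order in 1, too close to call in 56; the count holds this pair too. As for a further pair of this class, carry the gap over from the gas phase to the conductor-like model of acetonitrile unchanged and allow 0.7 kcal/mol, which covers eight cases of ten; the barriers themselves move at least twice as far: 1.6 kcal/mol in the median against 0.3 kcal/mol; these numbers are on the change of medium alone, not on how true the continuum model is. The gap of this pair moves by 1.1 kcal/mol, which lies beyond the 0.7 kcal/mol of eight in ten; the pair's order holds: the vinyl member has the lower barrier in the gas phase and in the conductor-like model of acetonitrile.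

How often such an estimate holds was counted on some computed cases of the class; for further cases it may hold less often.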